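Bonds to make and break in `[H]/N=[CH:9]\[CH:3]=N/[H].N[OH:1]>>N=[CH2:3].[H]/N=[CH:9]\[O:1]N`: H1-C3 and O1-C9 form, O1-H1 and C3-C9 break. In this step, as in every member of its class, a carbon-hydrogen bond forms, a carbon-oxygen bond forms, a carbon-carbon bond breaks and a hydrogen-oxygen bond breaks; the members are steps that start from two molecules, all from a public data set and recomputed here. Membership goes by the changing bonds and by which of them share an atom, not by what else the molecules bear; the largest member has 10 non-hydrogen atoms.

The carbon partner, `[H]/N=[CH:9]\[CH:3]=N/[H]`, is ethanediimine: C3 and C9 are neighbours, joined by a single bond, and each carries one hydrogen and a double bond to a nitrogen that has a hydrogen of its own. Note for later: the two carbons are alike as drawn, each an imine carbon, and nothing beyond those atoms hangs on either one. The other partner, `N[OH:1]`, is hydroxylamine: O1 carries H1 and an amino group. No formal charge is drawn on any atom of either molecule. At the saddle point the reacting atoms O1, H1, C3 and C9 form a ring of four atoms. New in the products: C3 now bears the former H1 beside its own hydrogen, in methanimine, `[CH2:3]=N`; C9 now bears O1 where C3 stood, in `[H]/N=C\ON`, an imine whose carbon carries an oxygen with the amino group on it.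

On geometries from B3LYP-D3(BJ)/def2-SVP throughout: electronic energies in the gas phase, with barriers from the separated molecules. From B3LYP/def2-SVP to B3LYP-D3(BJ)/def2-SVP this step's barrier goes from 78.5 kcal/mol to 74.6 kcal/mol: by -3.9 kcal/mol. Among the 69 steps of its class computed alike the median move is -4.2 kcal/mol; between -5.2 kcal/mol and -3.4 kcal/mol lie eight of ten: this step lies inside that span. The barrier at B3LYP-D3(BJ)/def2-SVP of a next step computed alike is estimated by its barrier at B3LYP/def2-SVP with the class's median added, give or take 1.0 kcal/mol: eight of ten or more of the counted steps lay inside. Left as it stands, this step's 78.5 kcal/mol at B3LYP/def2-SVP lies 3.9 kcal/mol from its barrier at B3LYP-D3(BJ)/def2-SVP; once the median is added the distance is 0.3 kcal/mol (the sum: 74.3 kcal/mol): within the allowance. This step belongs to the 69 steps counted.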